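The reactant `CN[C:4](=O)/[C:9](=[CH:2]/O)[NH2:3]` is an enol that carries three groups around its carbon-carbon double bond. C9 bears the amino nitrogen N3 and the amide carbonyl carbon C4, which in turn holds a carbonyl oxygen and a methylamino group. C2, the other alkene carbon, bears a hydroxyl group and one hydrogen. In the product `CN[C:4](=O)[CH:2](O)[C-:9]=[NH2+:3]` the amide group sits on C2, which is now a saturated carbon with hydroxyl, hydrogen, C4 and C9 as its four neighbours. C9 is left with two neighbours only, C2 and N3, and is drawn with a negative formal charge next to a positively charged N3.

Reading the two drawings against each other gives the list of changes. C4-C2 forms. C4-C9 breaks. C9-C2 drops to a single bond, and C9-N3 rises to a double bond. The amide carbon thus moves from one alkene carbon to its neighbour, and the three atoms C4, C9 and C2 make up a ring of three atoms at the transition state.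

Several questions are open. Where on the path does the transition state lie? How far have the new bond and the old bond of C4 come at that point? How high is the barrier, and where does the energy stand at the product end of the path?

Two conventions are needed to answer them. For the bonds, by bond order is meant the Wiberg bond order in the IAO basis. For the energies, unless something else is named, an energy here is an electronic energy at B3LYP-D3(BJ)/def2-SVP in the gas phase, and a barrier is counted from the minimum at the reactant end of the path.

The place to look at is the migrating carbon C4 and its two contacts within the three-membered ring. The calculation gives a simple course, in that along the path the bonds change in one stage. The top of the path is where C4 stands between its two partners: 65% into the stretch of the path in which the bonds change, the electronic energy at B3LYP-D3(BJ)/def2-SVP in the gas phase stands at 60.6 kcal/mol above the minimum at the reactant end of the path; C4-C2 is 1.85 Å long (bond order 0.48), C4-C9 is 1.90 Å long (0.44). As for the location of this saddle point, the transition state lies at 65% of the stretch of the path in which the bonds change, and judged by how far the bond changes have come, the transition state is central. On the question of the two bonds of C4, the calculation finds that C4-C9 and C4-C2 are about equally far along at the transition state.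

The height of the climb comes next. For the path itself the calculation gives a barrier of 60.6 kcal/mol in electronic energy above the minimum at the reactant end of the path at B3LYP-D3(BJ)/def2-SVP in the gas phase. A single-point energy on the same geometries gives a barrier of 58.9 kcal/mol in electronic energy above the minimum at the reactant end of the path at ωB97M-V/def2-TZVP//B3LYP-D3(BJ)/def2-SVP in the gas phase.

What remains is the product end, where the amide group has arrived at C2 and C9 keeps only C2 and N3 as neighbours. The quantities to read there are the same two distances from C4 and the energy that goes with them: 99% into the stretch of the path in which the bonds change, the electronic energy at B3LYP-D3(BJ)/def2-SVP in the gas phase stands at 45.7 kcal/mol above the minimum at the reactant end of the path; C4-C2 is 1.59 Å long (bond order 0.85), C4-C9 is 2.23 Å long (0.07).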